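For `Cl/[CH:6]=[CH:3]/[CH:1]=[CH2:7].O=C1C=CC(=O)[CH:5]=[C:4]1Br>>O=C1C=CC(=O)[C@H:5]2[CH2:7][CH:1]=[CH:3][C@@H:6](Cl)[C@@:4]12Br`, which bonds have to be made and broken between the labelled atoms, and what stands at those atoms?

As drawn, from left to right, this step is a Diels-Alder reaction.

The bonds to be made are C7-C5 and C6-C4, and no single bond of either reactant has to break. The diene is an open chain of four carbons, with the double bonds C7-C1 and C3-C6 joined by the single bond C1-C3. C7 is its methylene end; C6, the other end, carries chlorine and one hydrogen. The partner is a bromoquinone: a six-membered ring with two carbonyl groups, in which C5 and C4 are a doubly bonded pair. C4 carries bromine and is bonded to one carbonyl carbon; C5 carries one hydrogen and is bonded to the other. On the product side, C7-C1, C3-C6 and C5-C4 each drops to a single bond, and C1-C3 rises to a double bond. The product has two fused six-membered rings. The new ring runs through C7, C1, C3, C6, C4 and C5, and it shares C5-C4 with the ring of the quinone. In the product, C4 holds no hydrogen: its neighbours are bromine, C5, C6 and a carbonyl carbon.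

One set of geometries, optimised at B3LYP-D3(BJ)/def2-SVP, serves both levels; electronic energies in the gas phase are used throughout; reaction energies are differences between the separate, relaxed molecules of the two sides. This step's reaction energy reads -42.3 kcal/mol at B3LYP-D3(BJ)/def2-SVP and -32.6 kcal/mol at B3LYP-D3(BJ)/def2-TZVP: the reaction energy shifts by +9.7 kcal/mol. In this class, with 4,069 steps counted, the median shift is +7.6 kcal/mol, with eight of ten between +5.0 kcal/mol and +8.9 kcal/mol; among those counted, this step lies over that span. Given a further step of the class, add 7.6 kcal/mol to its reaction energy at B3LYP-D3(BJ)/def2-SVP to estimate the one at B3LYP-D3(BJ)/def2-TZVP, give or take 2.6 kcal/mol, as far as that span reaches from the median; such a margin covers the move from one level to the other and says nothing of the error left at the second. For this step the rule yields -42.3 kcal/mol plus 7.6 kcal/mol, that is -34.7 kcal/mol; the calculation at B3LYP-D3(BJ)/def2-TZVP has -32.6 kcal/mol, 2.1 kcal/mol away, inside the margin; since the margin is the span's longer side, a step beyond the end nearer the median can still lie inside it. For steps of this kind the more reliable ωB97M-V/def2-TZVP puts the reaction energy about 10 kcal/mol lower than B3LYP-D3(BJ)/def2-TZVP does, which would make it about -43 kcal/mol for this step.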